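`CC(C)[N+:1](=[CH2:10])[CH-:7][CH:4]=[C:3](C)[CH3:6]`

You are looking at one change and one only: the group on N1. In `CC(C)[N+:1](=[CH2:10])[CH-:7][CH:4]=[C:3](C)[CH3:6]>>CC(C)[N:1]([CH3:10])/[CH:7]=[CH:4]\[C:3](C)=[CH2:6]` N1 carries an isopropyl group, and in `C[C:3](=[CH:4][CH-:7][N+:1](c1ccc([N+](=O)[O-])cc1)=[CH2:10])[CH3:6]>>C[C:3](/[CH:4]=[CH:7]\[N:1](c1ccc([N+](=O)[O-])cc1)[CH3:10])=[CH2:6]` that place holds a 4-nitrophenyl group. Everything else in the two reactions is the same.

What has to happen in each? H6 leaves C6 and lands on C10: the H6-C6 bond breaks and the H6-C10 bond forms. Read along the chain and you find C10 at one end and C6 at the other, with N1, C7, C4 and C3 between them. Where does the changed group sit, then? On N1, an atom bonded directly to C10, the carbon that receives the hydrogen.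

That leaves you with open questions. What does the swap do to the barrier? What does it do to each of the two bonds to H6?

Take the barrier now, and note the convention: unless something else is named, barriers are counted from the reactant at its lowest located minimum and given in electronic energy, in the gas phase, at ωB97M-V/def2-TZVP//B3LYP-D3(BJ)/def2-SVP. For this pair of members, going from the 4-nitrophenyl member to the isopropyl member raises the barrier in electronic energy above the reactant at its lowest located minimum at ωB97M-V/def2-TZVP//B3LYP-D3(BJ)/def2-SVP in the gas phase by 3.7 kcal/mol, from 5.6 kcal/mol to 9.3 kcal/mol.

Now stand at each transition state. For what comes next, bond orders are Wiberg bond orders in the IAO basis and charges are IAO charges, at B3LYP-D3(BJ)/def2-SVP. The group stands one atom from C10. The bond to ask about is H6-C10. How far has it come? The share of its change in bond order that H6-C10 has made at the transition state of the 4-nitrophenyl member, 27%, is smaller than that at the transition state of the isopropyl member, 35%. Then go to the other end of the chain, to H6-C6. How far has that one come? The share of its change in bond order that H6-C6 has made at the transition state of the isopropyl member, 37%, is larger than that at the transition state of the 4-nitrophenyl member, 29%.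

Does either bond run in front within a member? At the transition state of the 4-nitrophenyl member, H6-C6 and H6-C10 are about equally far along, and H6-C6 and H6-C10 are about equally far along at the transition state of the isopropyl member. Where on the path do these saddle points stand? The transition state is early in both members. And the atoms that hand over and receive the hydrogen, what charges do they carry? The two members are about the same in the charge on H6, the charge on C6 and the charge on C10, all at the transition state.

Where does the step end? In the same step C3-C6 and C4-C7 each rise to a double bond, and C3-C4 and N1-C10 each drop to a single bond. C10 ends up as a methyl group on N1. What energy does that end point have? The reaction energy in electronic energy between the reactant and the product, each at its lowest located minimum at ωB97M-V/def2-TZVP//B3LYP-D3(BJ)/def2-SVP in the gas phase for the isopropyl member, -22.6 kcal/mol, is higher than that for the 4-nitrophenyl member, -33.2 kcal/mol.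

Finally, back to the barriers, and you can judge this one for yourself: the barrier in electronic energy above the reactant at its lowest located minimum at B3LYP-D3(BJ)/def2-SVP in the gas phase for the isopropyl member, 7.0 kcal/mol, is higher than that for the 4-nitrophenyl member, 3.6 kcal/mol.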